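`CCC[N:9]1CC=C(c2c[nH]c3ccccc23)CC1.[CH3:5][Br:8]`

On the nitrogen N9 of the drawn reaction, `CCC[N:9]1CC=C(c2c[nH]c3ccccc23)CC1.[CH3:5][Br:8]>>CCC[N@+:9]1([CH3:5])CC=C(c2c[nH]c3ccccc23)CC1.[Br-:8]`, sit a propyl group and two ring carbons, and no hydrogen. The other reacting centre, C5, is a methyl carbon that bears three hydrogens and Br8. One ring carbon next to N9 is a methylene group joined to the ring's double bond, and the far end of that double bond bears the indole group. The other ring carbon next to N9 is a methylene group joined to a further methylene group.

What happens here is a substitution of halide by a tertiary amine.

Two bonds change: N9-C5 forms and C5-Br8 breaks. In the product N9 bears four carbons and a positive formal charge, and Br8 stands apart as bromide with a negative formal charge.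

The forecaster reasoned that the charges developing between the two partners would cost energy to separate. The forecaster judged that the basic nitrogen N9 and a good leaving group in bromide should ease the attack. The forecaster expected the methyl carbon to offer an open target, and it reasoned that the groups around N9 should matter only slightly. The forecaster concluded that the cost of separating charge would set the height of the barrier. For the transition state, the forecaster pictured C5-Br8 clearly stretched, and it expected N9-C5 to remain well above its value in the product.

What do the optimised structures show? The two sides frame the question: the computation shows C5-Br8 at 1.94 Å at the reactant end of the path and N9-C5 at 1.50 Å at the product end of the path. Between these pictures, the saddle point shows 1.97 Å for N9-C5 and 2.46 Å for C5-Br8 in the transition state. On the forming bond: the guess of 2.08 Å for N9-C5 is 0.11 Å longer than the calculated value. The forecast of 2.50 Å for C5-Br8 is 0.04 Å longer than the calculated value.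

How far has each bond changed in that one picture? Wiberg bond orders and charges come from GFN2-xTB. The same structure carries a bond order of 0.38 for N9-C5 at the transition state and a bond order of 0.56 for C5-Br8.

Which partner gives up electrons? The substrate has given up charge at the saddle point, and the bromomethane has taken up charge at the transition state.

The remaining question is how high the step stands.

A neural network potential named OrbMol v2 produced the geometries and energies. Counting starts at the partners' complex, in gas-phase electronic energy, unless noted. The calculation arrives at a barrier that comes to 27.9 kcal/mol. The blind guess of 19.0 kcal/mol for the barrier lies 8.9 kcal/mol under the calculated value. The barrier is that of a single initial conformer. The potential imitates ωB97M-V in def2-TZVPD.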